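As drawn, each reacting molecule carries an amino group on a reacting carbon, and one of them also has a hydroxyl group on the carbon next to it: `C=[CH:9][NH2:1].N/[CH:7]=[CH:3]\O>>C=[CH:9][C@H:3](O)[CH:7](N)[NH2:1]`. A carbon-carbon bond forms, a carbon-nitrogen bond forms, a carbon-nitrogen bond breaks and a carbon-carbon double bond becomes a single bond: this step and the other members of its class, steps that start from two molecules, taken from a public data set and computed anew, share this pattern of bonds. Of a structure only the changing bonds, and which of them have an atom in common, decide on membership; 10 non-hydrogen atoms is the largest member's size. One molecule, `C=[CH:9][NH2:1]`, is vinylamine: N1 is an amino nitrogen bonded to C9, and C9 carries one hydrogen and a double bond to an unlabelled methylene end. The other, `N/[CH:7]=[CH:3]\O`, is a two-carbon alkene with a substituent at each end: C7 bears an amino group and one hydrogen, C3 bears a hydroxyl group and one hydrogen, and the two groups are drawn on the same side of the double bond between C3 and C7. Two bonds form and one breaks. C3-C9 forms between the hydroxyl-bearing carbon and the carbon of vinylamine that holds the nitrogen. C7-N1 forms between the amino-bearing carbon and the nitrogen of vinylamine. The bond that breaks, N1-C9, is the one that links the amino group to the vinyl unit in vinylamine. C3-C7 drops to a single bond. At the saddle point C3, C7, N1 and C9 form a ring of four atoms. In the product, one molecule, C7 bears two amino groups, its original one and the one on N1, and C3 bears the hydroxyl group and a vinyl group attached through C9. C3 is a stereocentre, drawn with one configuration. In this class two molecules meet at the saddle point; its barriers here are measured from the separated molecules, at B3LYP-D3(BJ)/def2-SVP, on that level's own geometries and harmonic frequencies, each gas ideal at 1 atm, 298.15 K. To reach a free energy of activation the electronic barrier is corrected for zero-point energy, for thermal enthalpy and, through minus the temperature times its change, for entropy. +12.2 kcal/mol: that is the correction of this step, whose barrier is 58.6 kcal/mol in electronic energy and 70.8 kcal/mol in free energy. Two molecules become one unit at the saddle point, so free motion turns into vibration: the entropy term alone comes to +13.0 kcal/mol. 210 of this class's steps give a median correction of +14.1 kcal/mol; their middle four fifths span +12.6 kcal/mol to +15.5 kcal/mol; the step told here lies under that range. A margin of 1.5 kcal/mol around the electronic barrier plus 14.1 kcal/mol took in at least four in five of these steps: keep it for a further step. On this step the rule predicts 72.7 kcal/mol, the calculation finds 70.8 kcal/mol, 1.9 kcal/mol away, outside the margin.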